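At the reactant end of the path, before any bond has started to change, there is one neutral molecule, `N#Cc1cccc(-c2ccc(-c3nsc(=O)o3)cc2)c1`. The step as drawn is `N#Cc1cccc(-c2ccc(-[c:6]3[n:4][s:3][c:5](=O)[o:2]3)cc2)c1>>N#Cc1cccc(-c2ccc([C:6]#[N+:4][S-:3])cc2)c1.O=[C:5]=[O:2]`. The step drawn here, read from left to right, is a loss of carbon dioxide from a 1,3,4-oxathiazol-2-one to a nitrile sulfide. One benzene ring of the reactant carries a cyano group and, meta to that group, a second benzene ring. The second benzene ring carries, para to the link between the two benzene rings, a five-membered heterocycle whose ring atoms are one oxygen, one sulfur, one nitrogen and two carbons. Within the heterocycle, C6 is the carbon attached to the benzene ring, and it is bonded to N4 and to O2. S3 stands between N4 and C5, and C5 is bonded to O2. C5 also carries a carbonyl oxygen outside the ring, an atom without a label, and this oxygen stays on C5 throughout the step. N4, S3 and O2 carry no substituents. The aryl group on C6 and the carbonyl oxygen on C5 are thus the only groups on the reacting atoms. The cyano group is separated from C6 by both benzene rings.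

Two bonds break in the step, C6-O2 and S3-C5, and no bond forms between atoms that start apart. The heterocycle is cut at two places. C6 is parted from O2 and stays bonded to N4, while C5 is parted from S3 and stays bonded to O2. The piece made of C5, O2 and the carbonyl oxygen leaves as carbon dioxide, `O=[C:5]=[O:2]`. In that molecule C5-O2 rises to a double bond, and C5 stands between its two oxygens. The other piece keeps C6, N4 and S3 on the biaryl frame and is the nitrile sulfide `N#Cc1cccc(-c2ccc([C:6]#[N+:4][S-:3])cc2)c1`. There C6-N4 is drawn as a triple bond, and the chain runs from C6 through N4 to S3, with a formal positive charge on N4 and a formal negative charge on S3. The reactant is drawn with no formal charges, and carbon dioxide has none either. One molecule thus becomes two. The cyano group and both benzene rings are drawn alike on the two sides of the arrow.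

Counted from the minimum at the reactant end of the path, the energies are electronic, at B3LYP-D3(BJ)/def2-SVP in the gas phase; how far a bond has come is measured by the share made of its change in Wiberg bond order from end to end of the path. The barrier comes to 34.1 kcal/mol, the reaction energy to +8.6 kcal/mol. At the saddle point C6-O2 measures 2.05 Å (bond order 0.27) and S3-C5 measures 2.20 Å (bond order 0.52). 62%: so far, on the mean, the two breaking bonds have come at the saddle point; over 44 steps of the class, computed alike, the median is 62%, and the middle eight tenths run from 61% to 63%: this step lies at that median. Up to a reaction energy of +8.6 kcal/mol, their median, these steps make up the less uphill half, with saddle points at a median of 62%; the other half at 62%: within a point of each other: in this class the two halves do not part; this step is of the less uphill half. Over 87 classes computed alike the classes' saddle points lie at a median of 27% in the most downhill third of the classes, by their median reaction energies (-107.9 kcal/mol to -31.5 kcal/mol), of 39% in the middle third and of 51% in the third at the uphill end (-9.5 kcal/mol to +39.7 kcal/mol); this step's class, at +8.6 kcal/mol, stands in the last third; for related steps textbooks know this direction, the more downhill the earlier the saddle point, as the Hammond postulate. Over the steps of this step's class the bond in C6-O2's place is the further along at the saddle point in 100 of every 100, the one in S3-C5's place in 0; in 0 the two are level or no call can be made; in this step C6-O2 is the further along. Eight of ten or more of the steps of this step's class keep within one point of its median; allow for as much on a next step of the class. With the geometries unchanged, a better level, ωB97M-V/def2-TZVP, gives this step a barrier of 41.9 kcal/mol and a reaction energy of +17.7 kcal/mol. At ωB97M-V/def2-TZVP the median reaction energy for this step's class would be about +18 kcal/mol in place of +8.6 kcal/mol.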